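In `[N-:1]=[N+:8]=[O:6].C[C:4](C1CC1)=[CH2:5]>>C[C@@:4]1(C2CC2)[O:6][N:8]=[N:1][CH2:5]1`, the bonds to be made are O6-C4 and N1-C5; O6-N8 drops to a single bond, and C4-C5 drops to a single bond. The step drawn here, read from left to right, is a 1,3-dipolar cycloaddition of nitrous oxide to an alkene. On the left stand nitrous oxide and an alkene. Nitrous oxide is a chain of three atoms, N1, N8 and O6, with N8 in the middle, drawn with a formal negative charge on N1 and a formal positive charge on N8. The alkene carries a methyl group and a cyclopropyl group on C4, and C5 is a methylene end with two hydrogens. The product on the right is one neutral molecule, a five-membered ring running C4, O6, N8, N1, C5, with a double bond between the two nitrogens. C4, now bonded to O6, C5, the methyl group and the cyclopropyl group, is a stereocentre, drawn as one configuration. The two levels differ in how the energy is computed, not in the structures: the geometries are those of B3LYP-D3(BJ)/def2-SVP; the energies are electronic, in the gas phase; each reaction energy is taken between the separate, relaxed molecules of the two sides. At B3LYP-D3(BJ)/def2-SVP this step's reaction energy is -10.4 kcal/mol; at B3LYP-D3(BJ)/def2-TZVP it is -5.8 kcal/mol, a shift of +4.6 kcal/mol. For this class (284 counted steps), the same change of level shifts the reaction energy by +4.0 kcal/mol in the median, by +3.4 kcal/mol to +4.7 kcal/mol in eight of ten; this step, one of those counted, lies inside that span. Given a further step of the class, the estimate of the reaction energy at B3LYP-D3(BJ)/def2-TZVP is the value at B3LYP-D3(BJ)/def2-SVP plus 4.0 kcal/mol, give or take 0.7 kcal/mol, as far as that span reaches from the median; what the margin covers is the shift's spread among the counted steps, not the error of either level. Applied to this step, the rule turns -10.4 kcal/mol into -6.4 kcal/mol (plus 4.0 kcal/mol); at B3LYP-D3(BJ)/def2-TZVP the calculation gives -5.8 kcal/mol; the two values lie 0.6 kcal/mol apart, inside the margin; the rule aside, 4.6 kcal/mol separates the value at B3LYP-D3(BJ)/def2-SVP from the value at B3LYP-D3(BJ)/def2-TZVP.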